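`COC(=O)[C:9](C#N)=[N+:2]=[N-:7].Cl[C:6]#[CH:4]`

The ring in which the bonds change at the saddle point holds five atoms, C9, N2, N7, C6 and C4, and the reaction as drawn labels each of them: `COC(=O)[C:9](C#N)=[N+:2]=[N-:7].Cl[C:6]#[CH:4]>>COC(=O)[C@@:9]1(C#N)[N:2]=[N:7][C:6](Cl)=[CH:4]1`. The step drawn here, read from left to right, is a 1,3-dipolar cycloaddition of a diazo compound to an alkyne. The diazo compound is `COC(=O)[C:9](C#N)=[N+:2]=[N-:7]`. Its carbon C9 bears a methyl ester group and a cyano group and carries no hydrogen. A chain of three atoms runs from C9 through N2 to the terminal N7: C9 is double-bonded to N2, and N2 is double-bonded to N7. N2 has a formal positive charge and N7 a formal negative charge. The alkyne is chloroethyne, `[CH:4]#[C:6]Cl`, two carbons joined by the triple bond C4-C6, with a hydrogen on C4 and a chlorine on C6.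

The two ends of the diazo chain, C9 and N7, are the atoms that bond to the alkyne. Two bonds form: C9-C4 and N7-C6. The pairing as drawn joins C9 to the hydrogen-bearing carbon and N7 to the chlorine-bearing carbon. C9-N2 drops to a single bond, and C4-C6 drops to a double bond. N2-N7 is drawn as a double bond on both sides of the arrow. The ester group, the cyano group and the chlorine hold no bond among those that change.

The product, `COC(=O)[C@:9]1(C#N)[CH:4]=[C:6](Cl)[N:7]=[N:2]1`, is a five-membered ring closed by the new bonds C9-C4 and N7-C6, and it carries no formal charges. C9 now bears four different neighbours, the ester group, the cyano group, N2 and C4, and the drawing marks it as a stereocentre. B3LYP-D3(BJ)/def2-SVP for energies, geometries and harmonic frequencies alike, ideal gases at 298.15 K and 1 atm each; in this class two molecules meet at the saddle point, and barriers count from the separated molecules. Added here are the changes in zero-point energy and thermal enthalpy and the entropy term, which is minus the temperature times the change in entropy. This reaction's barrier: 17.7 kcal/mol in electronic energy, 29.0 kcal/mol in free energy; the correction is +11.3 kcal/mol. The entropy term alone comes to +11.3 kcal/mol: at the saddle point two molecules move as one unit, and free motion has turned into vibration. Four in five of 227 counted reactions of the class show a correction from +11.6 kcal/mol to +14.4 kcal/mol, median +12.8 kcal/mol; here it lies under that range. Among these reactions a correction of +12.8 kcal/mol brought the electronic barrier to the one in free energy, within a margin of 1.6 kcal/mol, in at least four cases in five. For this reaction the sum is 30.5 kcal/mol, the computed barrier 29.0 kcal/mol: a gap of 1.5 kcal/mol, inside the margin; the margin is the longer of that range's two sides from the median, so a reaction beyond the end nearer the median can still lie inside it.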